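On the reacting atoms of `C[CH2:7][C@@H:5](N)[CH:2]=O>>C/[CH:7]=[CH:5]\N.O=[CH2:2]`, as drawn, sit an amino group at C5, an aldehyde oxygen at C2 and a methyl group at C7. What changes in this step is this: a carbon-hydrogen bond forms, a carbon-carbon bond breaks, a carbon-hydrogen bond breaks and a carbon-carbon single bond becomes a double bond; the class of this step holds steps that start from one molecule, taken from two public data sets and computed anew, that share one pattern of such changes with it. Membership goes by the changing bonds and by which of them share an atom, not by what else the molecule bears; the largest member has 10 non-hydrogen atoms.

What is the starting molecule? `C[CH2:7][C@@H:5](N)[CH:2]=O` is an aldehyde with a chain of four carbons. C2 is the carbonyl carbon. C5, next to it, is a stereocentre as drawn and carries the amino group and one hydrogen. C7 is a methylene that bears H7, a second hydrogen and the terminal methyl group.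

Which bonds change? H7 passes from C7 to C2: C7-H7 breaks and C2-H7 forms. C5-C2 breaks as well, and C5-C7 rises to a double bond.

What shape do the reacting atoms take? At the saddle point C2, C5, C7 and H7 form a ring of four atoms.

What comes out? Two molecules do. One is formaldehyde, `[CH2:2]=O`, in which C2 now bears the former H7 beside its own hydrogen and its oxygen. The other is `C/[CH:7]=[CH:5]\N`, an amine on a new double bond: C5 now bears the amino group and one hydrogen, C7 the methyl group and one hydrogen, and the amino and methyl groups are drawn on the same side.

Electronic energies in the gas phase, barriers from the minimum at the reactant end of the path; both levels on geometries from B3LYP-D3(BJ)/def2-SVP. From B3LYP/def2-SVP to B3LYP-D3(BJ)/def2-SVP this step's barrier goes from 74.0 kcal/mol to 74.1 kcal/mol: by +0.1 kcal/mol. Of its class 309 steps are computed alike: for them that move has a median of -0.2 kcal/mol, and eight of ten lie between -0.6 kcal/mol and +0.3 kcal/mol: this step lies inside that span. The class's median move is small, -0.2 kcal/mol, so it is the allowance that counts; for a next step computed alike expect the barrier at B3LYP-D3(BJ)/def2-SVP within 0.5 kcal/mol of its barrier at B3LYP/def2-SVP plus the class's median: eight of ten or more of the counted steps lay inside. If nothing is added, this step's barrier at B3LYP/def2-SVP is 0.1 kcal/mol off the one at B3LYP-D3(BJ)/def2-SVP; once the median is added the distance is 0.3 kcal/mol (the sum: 73.8 kcal/mol): within the allowance; for this one step adding the median widens the miss. The 309 steps counted include this step.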